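`[CH:2]#[N+:3][CH2-:6].Cc1ccc(C[C:1]#[CH:5])cc1`

Two bonds have to be made, C2-C5 and C6-C1, and none has to be broken, in this reaction: `[CH:2]#[N+:3][CH2-:6].Cc1ccc(C[C:1]#[CH:5])cc1>>Cc1ccc(C[C:1]2=[CH:5][CH:2]=[N:3][CH2:6]2)cc1`. As drawn, from left to right, this step is a 1,3-dipolar cycloaddition of a nitrile ylide to an alkyne. What are the two molecules? The ylide is a chain of three heavy atoms. C2 carries one hydrogen and a triple bond to N3, N3 bears the formal positive charge, and C6 is a methylene end with the formal negative charge. Its partner is a terminal alkyne. C5 is the end carbon, with one hydrogen, and C1 is the inner carbon, carrying a methylene group bonded to a benzene ring with a methyl group para to it. Which end of the ylide meets which end of the alkyne? C2 bonds to C5, and C6 bonds to C1. What is new in the product, then? You find a five-membered ring of C1, C5, C2, N3 and C6. In that ring C1 and C5 share a double bond, C2 and N3 share a double bond, and N3 and C6 have lost their formal charges. Barriers from the complex of the two partners, in electronic energy, in the gas phase, on geometries optimised at B3LYP-D3(BJ)/def2-SVP. This step's barrier reads 13.8 kcal/mol at M06-2X/def2-TZVP and 13.5 kcal/mol at ωB97M-V/def2-TZVP, a move by -0.3 kcal/mol. Computed alike, 61 steps of its class show a median move of -0.1 kcal/mol; between -0.5 kcal/mol and +0.3 kcal/mol fall eight of ten moves: this step lies inside that span. The class's median move, -0.1 kcal/mol, is slight, and the allowance is what counts; take the barrier at M06-2X/def2-TZVP of a next step computed alike and add the median of its class; the barrier at ωB97M-V/def2-TZVP should lie within 0.4 kcal/mol of that: in the class itself that held for eight of ten or more of the steps. Left as it stands, this step's 13.8 kcal/mol at M06-2X/def2-TZVP lies 0.3 kcal/mol from its barrier at ωB97M-V/def2-TZVP; once the median is added the distance is 0.2 kcal/mol (the sum: 13.7 kcal/mol): within the allowance. This step belongs to the 61 steps counted.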